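The groups at the reacting atoms can be read straight off the drawing: `C[c:4]1[n:1][n:3][cH:5][n:10][n:8]1.CN(C)[CH:6]=[CH2:11]>>CN(C)[C@H:6]1[C@:4]2(C)[N:1]=[N:3][C@@H:5]([N:10]=[N:8]2)[CH2:11]1`. The step drawn here, read from left to right, is a Diels-Alder reaction of an azine with an alkene.

The azine `C[c:4]1[n:1][n:3][cH:5][n:10][n:8]1` is a six-membered ring of four nitrogens and two carbons. Its two carbons are the atoms that react: C4 carries a methyl group and C5 carries a hydrogen. They are linked on one side through N1 and N3, and on the other through N8 and N10. The alkene `[CH2:11]=[CH:6]N(C)C` has a dimethylamino group and one hydrogen on C6, while C11 is a methylene end with two hydrogens. The drawing joins C4 to C6 and C5 to C11, so the carbon with the methyl group meets the carbon with the dimethylamino group, and the carbon with the hydrogen meets the methylene end.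

C4-C6 forms and C5-C11 forms, and these are the two new bonds of the step. C6-C11 drops to a single bond. Around the azine ring, C4-N1, C4-N8, N3-C5 and N10-C5 each drop to a single bond, while N1-N3 and N8-N10 each rise to a double bond.

What is new in `CN(C)[C@@H:6]1[CH2:11][C@H:5]2[N:3]=[N:1][C@:4]1(C)[N:8]=[N:10]2` is a two-carbon bridge from C4 to C5 through C6 and C11. C4 now bears the methyl group, two nitrogens and C6. C5 bears its hydrogen, two nitrogens and C11. C11 is now a methylene between C5 and C6.

On geometries from B3LYP-D3(BJ)/def2-SVP throughout: electronic energies in the gas phase, with barriers from the separated molecules. Between B3LYP-D3(BJ)/def2-SVP and B3LYP-D3(BJ)/def2-TZVP this step's barrier moves by +4.3 kcal/mol: from 3.6 kcal/mol to 7.9 kcal/mol. Among the 221 steps of its class computed alike the median move is +4.3 kcal/mol; between +3.6 kcal/mol and +5.5 kcal/mol lie eight of ten: this step lies inside that span. In eight of ten or more of these steps the class's median, added to the barrier at B3LYP-D3(BJ)/def2-SVP, gave the barrier at B3LYP-D3(BJ)/def2-TZVP to within 1.2 kcal/mol: on a next step of the class computed alike allow for that much. On this step itself 3.6 kcal/mol with the median added gives 7.9 kcal/mol, 0.0 kcal/mol from the 7.9 kcal/mol at B3LYP-D3(BJ)/def2-TZVP: within that allowance.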